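What could our forecaster see? The structures, the bonds that change, the level, the medium and the question asked. What could it not see? Any number of the calculation. Sit in that same seat for a moment, and start from the step as drawn: `CO[C:1](=[CH2:7])[O:3][CH2:2][C:8](C(=O)N(C)C)=[CH2:9]>>CO[C:1]([CH2:7][CH2:9][C:8](C(=O)N(C)C)=[CH2:2])=[O:3]`.

As drawn, from left to right, this step is a Claisen-type [3,3]-sigmatropic rearrangement of an allyl vinyl or allyl aryl ether, sulfide or amine.

Look at the left side. C1 carries the methoxy group and O3, and a double bond ties it to the methylene end C7. O3 links on to C2, and C2 to C8. C8 bears the dimethylamide group and a double bond to the methylene end C9. Reading across to the right side, C7-C9 forms and O3-C2 breaks. C1-O3 rises to a double bond and C2-C8 rises to a double bond, while C7-C1 and C8-C9 each drop to a single bond. The six atoms C7, C1, O3, C2, C8 and C9 make up the ring of the transition state, a boat: they lie roughly as in the boat form of cyclohexane, and not as in its chair form.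

How high would the climb be? The forecaster reasoned that the methoxy group on C1 should ease it as a donor into the developing carbonyl oxygen. It expected the dimethylamide group on C8 to cost something on the way into the twisted boat. The forecaster thought that the boat would also bring eclipsing and a contact between the methoxy group and the amide-bearing fragment. The forecaster inferred a figure for the barrier from those costs.

And the lengths? The forecaster pictured the carbon-oxygen bond moderately stretched at the saddle point and the forming carbon-carbon bond still long. The forecaster concluded that the transition state would lie roughly midway between reactant and product, which would make it central.

Now open the calculation. Barriers are counted from the reactant at its lowest located minimum; unless something else is named they are given in free energy (low modes after Grimme, 1 M), in the gas phase, at ωB97M-V/def2-TZVP//B3LYP-D3(BJ)/def2-SVP. The path has a single stage. How high is the saddle point? The calculation gives a barrier of 24.7 kcal/mol in free energy (low modes after Grimme, 1 M) above the reactant at its lowest located minimum at ωB97M-V/def2-TZVP//B3LYP-D3(BJ)/def2-SVP in the gas phase. The blind forecast of 28.0 kcal/mol for the barrier in free energy (low modes after Grimme, 1 M) above the reactant at its lowest located minimum at ωB97M-V/def2-TZVP//B3LYP-D3(BJ)/def2-SVP in the gas phase lies 3.3 kcal/mol over the calculated value.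

Where does the step end? It comes with a reaction energy in free energy (low modes after Grimme, 1 M) between the separate, relaxed molecules of the two sides at ωB97M-V/def2-TZVP//B3LYP-D3(BJ)/def2-SVP in the gas phase that comes to -38.3 kcal/mol.

Next, the bonds themselves. Start with the one being made: the optimised structures have C7-C9 at 1.53 Å at the product end of the path and C7-C9 at 2.25 Å at the transition state. The forecast of 2.25 Å for C7-C9 is exactly the calculated value and counts as a hit.

On to the carbon-oxygen bond, where the path gives O3-C2 at 1.42 Å at the reactant end of the path and O3-C2 at 1.69 Å at the transition state. The forecast of 1.95 Å for O3-C2 is 0.26 Å longer than the calculated value.

Now the look of the transition state. Charges are IAO charges and bond orders are Wiberg bond orders in the IAO basis, at B3LYP-D3(BJ)/def2-SVP. Around the ring you find C1-O3 with a bond order of 1.28 at the transition state and C2-C8 with a bond order of 1.22. Beside them stand C7-C1 with a bond order of 1.40 and C8-C9 with a bond order of 1.47. The two bonds drawn as forming and breaking have C7-C9 with a bond order of 0.37 and O3-C2 with a bond order of 0.61. How far has each come? C7-C9 stands at 37% of its change in bond order, and O3-C2 stands at 35% of its change in bond order. At the transition state, C7-C9 and O3-C2 are about equally far along, and the two forming and breaking bonds have made 36% of their change in bond order on average at the transition state. The blind forecast that the transition state would be central does not hold: the saddle point is early.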